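In `CCOC(=O)[C:1]#[N+:9][O-:4]` the carbon C1 carries an ethyl ester group and is joined through N9 to the oxide oxygen O4. In `C[C:6]1=[CH:5]C1` the double bond C6-C5 lies inside a three-membered ring, with a methyl group on C6 and a hydrogen on C5. The whole step is `CCOC(=O)[C:1]#[N+:9][O-:4].C[C:6]1=[CH:5]C1>>CCOC(=O)[C:1]1=[N:9][O:4][C@@H:5]2C[C@:6]12C`. The bonds C1-C6 and O4-C5 form, C1-N9 drops to a double bond and C6-C5 drops to a single bond. The reacting atoms form a ring of five atoms at the transition state. The product is `CCOC(=O)C1=NO[C@@H]2C[C@]12C`, a bicyclic molecule in which the newly closed ring shares one bond with the small carbon ring.

From the structures alone, the forecaster reasoned that both new bonds would close in one event with no intermediate. The forecaster argued that the ester group should bring down the empty orbital of the nitrile oxide, while the methyl group should push up the filled orbital of the alkene. The forecaster thought that the small ring leaves its double bond weak, so that the partners would need little distortion on the way up. A plain pair of this kind was expected to have a greater barrier, and the forecaster judged that the methyl group at C6 would give back a part of the saving. The reaction energy was expected to be more negative than for an ordinary alkene, since the small ring should relax once it is saturated.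

For what follows, energies are given in electronic energy at ωB97M-V/def2-TZVP//B3LYP-D3(BJ)/def2-SVP in the gas phase, unless something else is named, and a barrier is counted from the separated molecules. For the climb to the saddle point the calculation gives an 11.1 kcal/mol barrier in electronic energy above the separated molecules at ωB97M-V/def2-TZVP//B3LYP-D3(BJ)/def2-SVP in the gas phase. On the height of the climb, the blind forecast of 8.5 kcal/mol for the barrier in electronic energy above the separated molecules at ωB97M-V/def2-TZVP//B3LYP-D3(BJ)/def2-SVP in the gas phase came out 2.6 kcal/mol too low. The product side lies at a reaction energy in electronic energy between the separate, relaxed molecules of the two sides at ωB97M-V/def2-TZVP//B3LYP-D3(BJ)/def2-SVP in the gas phase that comes to -76.1 kcal/mol. The blind forecast of -62.0 kcal/mol for the reaction energy in electronic energy between the separate, relaxed molecules of the two sides at ωB97M-V/def2-TZVP//B3LYP-D3(BJ)/def2-SVP in the gas phase came out 14.1 kcal/mol too high.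

The starting point of the count is the next setting. The two partners form a complex on their way to the saddle point, and from that minimum the same saddle point stands as a 15.8 kcal/mol barrier in electronic energy above the complex of the two partners at ωB97M-V/def2-TZVP//B3LYP-D3(BJ)/def2-SVP in the gas phase. At the level of the geometries, counted from the complex of the two partners the barrier in electronic energy at B3LYP-D3(BJ)/def2-SVP in the gas phase is 6.7 kcal/mol higher than counted from the separated molecules. The depth of the complex is no sharp number here: in a double-zeta basis close partners borrow each other's basis functions, and that lowers both the complex and the transition state by a few kcal/mol against the separated molecules.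

The level of theory comes next, on unchanged geometries: the barrier in electronic energy above the separated molecules in the gas phase, always with the saddle point and the minima on both sides as optimised at B3LYP-D3(BJ)/def2-SVP, comes to 6.6 kcal/mol at B3LYP-D3(BJ)/def2-SVP, 11.8 kcal/mol at B3LYP/6-31G(d), 13.3 kcal/mol at ωB97X-D/def2-TZVP and 11.1 kcal/mol at ωB97M-V/def2-TZVP. Against the geometry's own level, going from B3LYP-D3(BJ)/def2-SVP to B3LYP/6-31G(d)//B3LYP-D3(BJ)/def2-SVP, in electronic energy in the gas phase, raises the barrier, counted from the separated molecules, by 5.2 kcal/mol. Likewise, going from B3LYP-D3(BJ)/def2-SVP to ωB97X-D/def2-TZVP//B3LYP-D3(BJ)/def2-SVP, in electronic energy in the gas phase, raises the barrier, counted from the separated molecules, by 6.6 kcal/mol.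

The medium comes last. For acetonitrile, going from the gas phase to a conductor-like polarizable continuum model of acetonitrile at B3LYP-D3(BJ)/def2-SVP, in electronic energy, raises the barrier, counted from the separated molecules, by 1.4 kcal/mol, and going from the gas phase to the SMD (solvation model based on density) continuum model of acetonitrile at B3LYP-D3(BJ)/def2-SVP, in electronic energy, raises the barrier, counted from the separated molecules, by 2.2 kcal/mol. For toluene, going from the gas phase to a conductor-like polarizable continuum model of toluene at B3LYP-D3(BJ)/def2-SVP, in electronic energy, moves the barrier, counted from the separated molecules, by 0.8 kcal/mol, which counts as about the same, and going from the gas phase to the SMD (solvation model based on density) continuum model of toluene at B3LYP-D3(BJ)/def2-SVP, in electronic energy, raises the barrier, counted from the separated molecules, by 2.3 kcal/mol.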